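`CC[C:6]1=[CH:1][CH:2]=[CH:5][C@H:9]1[B:4](OC)OC`

Look at the drawing with me: boron B4, carrying two methoxy groups, is bonded to ring carbon C9, which also bears a hydrogen. Beside C9 stand C6, with the ethyl group, and C5, with a hydrogen. The ring as drawn has five carbons. Here is the step: `CC[C:6]1=[CH:1][CH:2]=[CH:5][C@H:9]1[B:4](OC)OC>>CC[C:6]1=[CH:9][C@H:5]([B:4](OC)OC)[CH:2]=[CH:1]1`

What changes? B4-C5 forms and B4-C9 breaks. C9-C6 rises to a double bond, and so does C2-C1. C5-C2 and C1-C6 each drop to a single bond. The step drawn here, read from left to right, is a [1,5]-sigmatropic shift of a boryl group around a cyclopentadiene ring.

How high should the barrier be? The forecaster reasoned that the vacant p orbital of boron would let it stay partly bound to both C9 and C5. It judged that little distortion should be needed between such close neighbours. It also reasoned that the methoxy groups would blunt the electrophilicity of boron and make the migration somewhat harder.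

And the end point? The forecaster thought the diene stabilization should be nearly the same on both sides. It reasoned that boron on C9 would be troubled by the ethyl chain on C6, and that this should ease with boron on C5. The forecaster concluded that the product should be the more stable isomer.

Now to the calculation. What follows is electronic energy at ωB97M-V/def2-TZVP on geometries from B3LYP-D3(BJ)/def2-SVP in the gas phase, with each barrier counted from the reactant at its lowest located minimum, wherever nothing else is named. The calculation gives a barrier that comes to 15.7 kcal/mol above the reactant at its lowest located minimum, in electronic energy at ωB97M-V/def2-TZVP//B3LYP-D3(BJ)/def2-SVP in the gas phase. As to the height, the blind forecast of 22.0 kcal/mol for the barrier in electronic energy above the reactant at its lowest located minimum at ωB97M-V/def2-TZVP//B3LYP-D3(BJ)/def2-SVP in the gas phase proved 6.3 kcal/mol too high.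

Walk along the kinds of energy from there. Next on the ladder stands a barrier that comes to 14.5 kcal/mol above the reactant at its lowest located minimum, in electronic energy with zero-point energy at ωB97M-V/def2-TZVP//B3LYP-D3(BJ)/def2-SVP in the gas phase. What is the enthalpy of activation? It is the heat taken up in going from the reactant to the saddle point at constant pressure. For this kind you find a barrier that comes to 14.4 kcal/mol above the reactant at its lowest located minimum, in enthalpy at ωB97M-V/def2-TZVP//B3LYP-D3(BJ)/def2-SVP in the gas phase. The following rung is a barrier that comes to 14.6 kcal/mol above the reactant at its lowest located minimum, in free energy (harmonic, 1 atm) at ωB97M-V/def2-TZVP//B3LYP-D3(BJ)/def2-SVP in the gas phase. Treat the low modes differently and you read a barrier that comes to 14.7 kcal/mol above the reactant at its lowest located minimum, in free energy (low modes after Grimme, 1 atm) at ωB97M-V/def2-TZVP//B3LYP-D3(BJ)/def2-SVP in the gas phase. Switch the standard state and you have a barrier that comes to 14.6 kcal/mol above the reactant at its lowest located minimum, in free energy (harmonic, 1 M) at ωB97M-V/def2-TZVP//B3LYP-D3(BJ)/def2-SVP in the gas phase. With both changes in place, you arrive at a barrier that comes to 14.7 kcal/mol above the reactant at its lowest located minimum, in free energy (low modes after Grimme, 1 M) at ωB97M-V/def2-TZVP//B3LYP-D3(BJ)/def2-SVP in the gas phase.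

What about the level of theory? Keeping the structures of the saddle point and of the minima on both sides as B3LYP-D3(BJ)/def2-SVP gave them, the barrier in electronic energy above the reactant at its lowest located minimum in the gas phase is 15.8 kcal/mol at B3LYP-D3(BJ)/def2-SVP, 13.9 kcal/mol at M06-2X/6-31G(d), 12.7 kcal/mol at PBE0-D3(BJ)/def2-SVP, 17.2 kcal/mol at ωB97X-D/6-311+G(d,p) and 15.7 kcal/mol at ωB97M-V/def2-TZVP. Go through the shifts one by one. In the first case, from B3LYP-D3(BJ)/def2-SVP to M06-2X/6-31G(d)//B3LYP-D3(BJ)/def2-SVP the barrier, counted from the reactant at its lowest located minimum, falls by 1.9 kcal/mol; both barriers are in electronic energy in the gas phase. In the second, from B3LYP-D3(BJ)/def2-SVP to PBE0-D3(BJ)/def2-SVP//B3LYP-D3(BJ)/def2-SVP the barrier, counted from the reactant at its lowest located minimum, falls by 3.1 kcal/mol; both barriers are in electronic energy in the gas phase. In the third, from B3LYP-D3(BJ)/def2-SVP to ωB97X-D/6-311+G(d,p)//B3LYP-D3(BJ)/def2-SVP the barrier, counted from the reactant at its lowest located minimum, rises by 1.4 kcal/mol; both barriers are in electronic energy in the gas phase.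

Where does the step lead? The step ends at a reaction energy that comes to 0.7 kcal/mol between the reactant and the product, each at its lowest located minimum, in electronic energy at ωB97M-V/def2-TZVP//B3LYP-D3(BJ)/def2-SVP in the gas phase. The blind forecast of -1.5 kcal/mol for the reaction energy in electronic energy between the reactant and the product, each at its lowest located minimum at ωB97M-V/def2-TZVP//B3LYP-D3(BJ)/def2-SVP in the gas phase proved 2.2 kcal/mol too low. The path itself has a reaction energy that comes to 0.0 kcal/mol between the minima at the two ends of the path, in electronic energy at ωB97M-V/def2-TZVP//B3LYP-D3(BJ)/def2-SVP in the gas phase. The calculation also records a reaction energy that comes to 0.8 kcal/mol between the minima at the two ends of the path, in electronic energy at B3LYP-D3(BJ)/def2-SVP in the gas phase.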